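The forecaster thought of a six-membered cyclic transition state on seeing these structures. We put them on the board: `CC(=O)OC[c:7]1[cH:12][cH:4][c:6]([O:1][CH2:9][CH:13]=[CH2:8])[cH:2][cH:10]1>>CC(=O)OC[C:7]1=[CH:12][C@H:4]([CH2:8][CH:13]=[CH2:9])[C:6](=[O:1])[CH:2]=[CH:10]1`. As drawn, from left to right, this step is a Claisen-type [3,3]-sigmatropic rearrangement of an allyl vinyl or allyl aryl ether, sulfide or amine.

Let us read the drawing slowly. O1 joins C6 of the benzene ring to C9 of the allyl chain, and the chain runs on through C13 to the terminal carbon C8. C4 is a ring neighbour of C6. C7 stands across the ring from C6 and carries the acetoxymethyl group. The two drawn changes are plain: C4-C8 forms and O1-C9 breaks. In the product C6-O1 rises to a double bond, C9-C13 rises to a double bond and C13-C8 drops to a single bond. C4 is now a saturated ring carbon holding the allyl chain through C8, and the ring keeps two double bonds, C12-C7 and C10-C2.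

What did the forecaster make of this? The forecaster reasoned that the benzene ring would be given up in the product and partly disrupted already at the transition state. It reasoned that this should put the barrier above that of a simple aliphatic allyl vinyl ether. The acetoxymethyl group at C7 should have small influence through its saturated methylene spacer. The forecaster pictured O1-C9 as stretched at the saddle point, and it expected C4-C8 to be still long. It expected the step to cost energy overall, and it reasoned that this should shift the saddle point somewhat toward the product. The forecaster concluded that both bonds would be about equally far along and that the transition state would be central.

Now we want the height of the climb. Barriers are counted from the reactant at its lowest located minimum; unless something else is named they are given in electronic energy, in the gas phase, at ωB97M-V/def2-TZVP//B3LYP-D3(BJ)/def2-SVP. With the saddle point and the minima on both sides kept as optimised at B3LYP-D3(BJ)/def2-SVP, the barrier in electronic energy above the reactant at its lowest located minimum in the gas phase comes to 34.1 kcal/mol at B3LYP-D3(BJ)/def2-SVP, 37.5 kcal/mol at PBE0-D3(BJ)/def2-SVP, 38.6 kcal/mol at ωB97X-D/6-311+G(d,p), 42.0 kcal/mol at ωB97X-D/def2-SVP and 39.8 kcal/mol at ωB97M-V/def2-TZVP. The blind forecast of 33.0 kcal/mol for the barrier in electronic energy above the reactant at its lowest located minimum at ωB97M-V/def2-TZVP//B3LYP-D3(BJ)/def2-SVP in the gas phase lies 6.8 kcal/mol under the calculated value.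

Next we look at the saddle point itself. In the calculation it is a chair, with O1, C9, C13, C8, C4 and C6 in its six-membered ring. The new carbon-carbon bond comes out with a C4-C8 distance of 1.57 Å at the product end of the path, and the saddle point carries a C4-C8 distance of 2.22 Å at the transition state. The forecast of 2.25 Å for C4-C8 is 0.03 Å longer than the calculated value and counts as a hit. Over on the oxygen side, the optimised structures have an O1-C9 distance of 1.42 Å at the reactant end of the path and an O1-C9 distance of 2.14 Å at the transition state. The forecast of 1.92 Å for O1-C9 is 0.22 Å shorter than the calculated value.

Lengths alone leave us wanting a scale for the bonding. The bond orders are of Wiberg's kind, in the IAO basis and the charges are IAO charges, at B3LYP-D3(BJ)/def2-SVP. At the saddle point we find C4-C8 with a bond order of 0.36 at the transition state and O1-C9 with a bond order of 0.28. The allyl chain shows C9-C13 with a bond order of 1.52 and C13-C8 with a bond order of 1.42. Around the oxygen-bearing carbon we have C6-O1 with a bond order of 1.45 and C4-C6 with a bond order of 1.17.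

We turn to the atoms of the breaking bond. The calculation places a charge of -0.33 e on O1 at the reactant end of the path, then a charge of -0.45 e on O1 at the transition state. On the allyl end it places a charge of -0.04 e on C9 at the reactant end of the path, then a charge of -0.15 e on C9 at the transition state.

How does the path run, and how far have the two drawn bonds come? The path runs in one stage. Along the path C4-C8 lags behind O1-C9. C4-C8 stands at 38% of its change in bond order at the transition state, and O1-C9 stands at 70% of its change in bond order. O1-C9 is thus ahead, against the forecast that both bonds would be about equally far along. The two forming and breaking bonds have made 54% of their change in bond order on average. The calculation assigns a synchronicity of 0.71 at the transition state. The blind forecast that the transition state would be central holds: the transition state is central.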